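`C[C:4](O)=[O:7].C/[CH:8]=[CH:1]/N`

Which bonds have to be made and broken between C4, O7, C1 and C8? You can read that from the drawing: `C[C:4](O)=[O:7].C/[CH:8]=[CH:1]/N>>C[C@@:4]1(O)[O:7][C@@H:1](N)[C@@H:8]1C`. The steps classed with this one are steps that start from two molecules, taken from a public data set and computed anew; they share one pattern of bonds with it: a carbon-carbon bond forms, a carbon-oxygen bond forms, a carbon-carbon double bond becomes a single bond and a carbon-oxygen double bond becomes a single bond. The sorting looks at the changing bonds and at which of them share an atom, at nothing beyond in the molecules; the members hold up to 10 non-hydrogen atoms.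

What are the two molecules? On the left you have `C[C:4](=[O:7])O`, acetic acid: C4 carries a methyl group and a hydroxyl group and is doubly bonded to O7. On the right you have `C/[CH:8]=[CH:1]/N`, an alkene drawn trans, in which C8 carries a methyl group and a hydrogen, and C1 carries an amino group and a hydrogen. What has to happen between them? C4-C8 forms, joining the acid's carbon to the methyl-bearing end of the alkene, and O7-C1 forms, joining the doubly bonded oxygen to the amino-bearing end. Does any bond break outright? No: C1-C8 drops to a single bond, and C4-O7 drops to a single bond. At the saddle point, C4, O7, C1 and C8 form a ring of four atoms. What is new in the product, `C[C@H:8]1[C@H:1](N)[O:7][C@@:4]1(C)O`? You find a four-membered ring of one oxygen and three carbons. On that ring, C4 bears the methyl and hydroxyl groups, C1 the amino group and C8 the methyl group, and all three carbons are drawn as stereocentres.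

The geometries come from B3LYP-D3(BJ)/def2-SVP; the barriers, electronic energies in the gas phase, count from the separated molecules. At B3LYP/def2-SVP this step's barrier is 45.5 kcal/mol, at B3LYP-D3(BJ)/def2-SVP 38.9 kcal/mol: a move by -6.6 kcal/mol. The class's own record, 193 steps computed alike: a median move of -5.7 kcal/mol, eight of ten from -7.1 kcal/mol to -4.8 kcal/mol: this step lies inside that span. The barrier at B3LYP-D3(BJ)/def2-SVP of a next step computed alike is estimated by its barrier at B3LYP/def2-SVP with the class's median added, give or take 1.4 kcal/mol: it held in eight of ten or more of these steps. On this step itself the barrier at B3LYP/def2-SVP lies 6.6 kcal/mol from the one at B3LYP-D3(BJ)/def2-SVP; the median added brings it to 39.8 kcal/mol, 0.9 kcal/mol away: within the allowance. This step belongs to the 193 steps counted.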